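Which bonds have to be made and broken in `O=[C:9]1[CH:4]=[C:1](C(F)F)[CH2:7]1>>O=[C:9]=[CH:4][C:1](C(F)F)=[CH2:7]`?

The step drawn here, read from left to right, is an electrocyclic ring opening of a cyclobutenone to a vinylketene.

What is given up? The ring bond C9-C7 breaks. It joins the carbonyl carbon C9 to the methylene carbon C7, and no pair of atoms that stands apart on the left is joined on the right.

What is new on the product side? C9-C4 rises to a double bond and C1-C7 rises to a double bond, while C4-C1 drops to a single bond.

What is each molecule? On the left stands a four-membered carbon ring with a ketone and one ring double bond. On the right stands an open chain, in which C9 is the central carbon of a ketene and C7 the end carbon of an alkene.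

What sits at the reacting atoms? C1 bears the difluoromethyl group and C4 one hydrogen.

The geometries come from B3LYP-D3(BJ)/def2-SVP and stay the same at both levels; all energies are electronic energies in the gas phase; a reaction energy is the difference between the reactant and the product, each at its lowest located minimum. This step's reaction energy reads -7.1 kcal/mol at M06-2X/def2-TZVP and -4.9 kcal/mol at ωB97M-V/def2-TZVP: a shift of +2.2 kcal/mol. Over 919 counted steps of this class, the shift has a median of +2.5 kcal/mol, eight of ten from +2.0 kcal/mol to +3.1 kcal/mol; this step is among those counted and lies inside that span. As to a further step of the class, its reaction energy at M06-2X/def2-TZVP plus 2.5 kcal/mol stands for the one at ωB97M-V/def2-TZVP; 0.6 kcal/mol is the margin, as far as that span reaches from the median; it is the shift's spread that the margin measures: how near either level comes to the true value is another matter. On this step: -7.1 kcal/mol plus 2.5 kcal/mol gives -4.6 kcal/mol, where ωB97M-V/def2-TZVP gives -4.9 kcal/mol; the two values lie 0.3 kcal/mol apart, inside the margin.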